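We look at what is drawn: `C[N:3]=[N+:8]=[N-:7].CC(=O)[C:4](C)=[CH2:2]>>CC(=O)[C@@:4]1(C)[N:3](C)[N:8]=[N:7][CH2:2]1`. N3 carries a methyl group, and N7 is the bare terminal nitrogen of the chain N3, N8, N7. On the other partner, C4 carries a methyl group and an acetyl group, and C2 is a plain methylene end.

As drawn, from left to right, this step is a 1,3-dipolar cycloaddition of an azide to an alkene.

Two bonds form, N3-C4 and N7-C2. That closes a ring of five atoms in the product.

How high should the climb be? The forecaster reasoned that C4 becomes a quaternary carbon bearing both groups, so the transition state should pay a price. It reasoned that the acetyl group would help a little, and that the methyl group on C4 would blunt that help. The forecaster expected a barrier typical of azides meeting modestly activated alkenes.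

And how far down should the step go? The forecaster reasoned that two new sigma bonds replacing two pi bonds should release a great deal of energy. It expected the closed ring, the lost conjugation and the quaternary centre to take back part of that.

Now to the calculation. In the optimised saddle point the reacting atoms form a ring of five, and it is s-trans: the carbonyl group on C4 has its oxygen on the side of its bond to C4 away from the double bond C4-C2.

We agree on our terms: here the level is ωB97M-V/def2-TZVP//B3LYP-D3(BJ)/def2-SVP in the gas phase, energies are told in electronic energy and a barrier is measured from the separated molecules, save where something else is named. The calculation arrives at a barrier of 17.0 kcal/mol in electronic energy above the separated molecules at ωB97M-V/def2-TZVP//B3LYP-D3(BJ)/def2-SVP in the gas phase.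

The blind forecast of 24.0 kcal/mol for the barrier in electronic energy above the separated molecules at ωB97M-V/def2-TZVP//B3LYP-D3(BJ)/def2-SVP in the gas phase was 7.0 kcal/mol too high.

The two partners can also sit together in a complex at the reactant end of the path, and that gives us a second zero. On that count we have a barrier of 22.2 kcal/mol in electronic energy above the complex of the two partners at ωB97M-V/def2-TZVP//B3LYP-D3(BJ)/def2-SVP in the gas phase. How far apart do the two zeros lie? Counted from the complex of the two partners the barrier in electronic energy at B3LYP-D3(BJ)/def2-SVP in the gas phase is 7.4 kcal/mol higher than counted from the separated molecules. One caution: in a basis of this size each partner borrows the other's basis functions once the two are close, which lowers the complex and the transition state by a few kcal/mol against the separated molecules (basis-set superposition).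

Now we leave the zero alone and change the method on fixed structures. On the geometries optimised at B3LYP-D3(BJ)/def2-SVP, the saddle point's and those of the minima on both sides, the barrier in electronic energy above the separated molecules in the gas phase comes to 10.7 kcal/mol at B3LYP-D3(BJ)/def2-SVP, 18.1 kcal/mol at B3LYP/6-31G(d), 19.2 kcal/mol at M06-2X/def2-TZVP, 10.2 kcal/mol at PBE0-D3(BJ)/def2-SVP and 17.0 kcal/mol at ωB97M-V/def2-TZVP.

We take the level of the geometries as our reference. Going from B3LYP-D3(BJ)/def2-SVP to B3LYP/6-31G(d)//B3LYP-D3(BJ)/def2-SVP, in electronic energy in the gas phase, raises the barrier, counted from the separated molecules, by 7.4 kcal/mol. The next comparison uses the same reference: going from B3LYP-D3(BJ)/def2-SVP to M06-2X/def2-TZVP//B3LYP-D3(BJ)/def2-SVP, in electronic energy in the gas phase, raises the barrier, counted from the separated molecules, by 8.5 kcal/mol. The third entry on the board reads across the same way: going from B3LYP-D3(BJ)/def2-SVP to PBE0-D3(BJ)/def2-SVP//B3LYP-D3(BJ)/def2-SVP, in electronic energy in the gas phase, moves the barrier, counted from the separated molecules, by 0.5 kcal/mol: the two values count as about the same.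

Last we change the surroundings, and four continuum treatments go on the board. At B3LYP-D3(BJ)/def2-SVP, in electronic energy, a conductor-like polarizable continuum model of acetonitrile in place of the gas phase raises the barrier, counted from the separated molecules, by 1.7 kcal/mol. Then comes the second treatment of that same solvent: at B3LYP-D3(BJ)/def2-SVP, in electronic energy, the SMD (solvation model based on density) continuum model of acetonitrile in place of the gas phase moves the barrier, counted from the separated molecules, by 0.4 kcal/mol: the two values count as about the same. Next is the other solvent: at B3LYP-D3(BJ)/def2-SVP, in electronic energy, a conductor-like polarizable continuum model of toluene in place of the gas phase moves the barrier, counted from the separated molecules, by 0.9 kcal/mol: the two values count as about the same. Its second treatment completes the four: at B3LYP-D3(BJ)/def2-SVP, in electronic energy, the SMD (solvation model based on density) continuum model of toluene in place of the gas phase moves the barrier, counted from the separated molecules, by 0.4 kcal/mol: the two values count as about the same.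

Where does the step lead?

The path shows a reaction energy of -24.1 kcal/mol in electronic energy between the minima at the two ends of the path at ωB97M-V/def2-TZVP//B3LYP-D3(BJ)/def2-SVP in the gas phase.

It also shows a reaction energy of -18.7 kcal/mol in electronic energy between the minima at the two ends of the path at B3LYP-D3(BJ)/def2-SVP in the gas phase.

The two sides show a reaction energy of -29.7 kcal/mol in electronic energy between the separate, relaxed molecules of the two sides at ωB97M-V/def2-TZVP//B3LYP-D3(BJ)/def2-SVP in the gas phase.

The blind forecast of -28.0 kcal/mol for the reaction energy in electronic energy between the separate, relaxed molecules of the two sides at ωB97M-V/def2-TZVP//B3LYP-D3(BJ)/def2-SVP in the gas phase was 1.7 kcal/mol too high, which counts as a hit.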